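`C[C@@H:8]1[CH:3]=[C:5](Br)[CH2:2][S:6]1(=O)=O>>C/[CH:8]=[CH:3]/[C:5](Br)=[CH2:2].O=[S:6]=O`

`CC(=O)OC[C:5]1=[CH:3][C@H:8](C)[S:6](=O)(=O)[CH2:2]1>>CC(=O)OC[C:5](/[CH:3]=[CH:8]/C)=[CH2:2].O=[S:6]=O`

One class holds both reactions shown: taken from left to right as drawn, either one is a cheletropic loss of sulfur dioxide from a 3-sulfolene to a diene.

One group is changed between the two structures: the bromo member carries a bromine atom where the acetoxymethyl member carries an acetoxymethyl group. On the left-hand side of each reaction stands one molecule, a five-membered ring of four carbons and one sulfur, with two oxygens on the sulfur. On the right-hand side stand two separate molecules, an open-chain diene and sulfur dioxide. In both members C8-S6 breaks and C2-S6 breaks, and S6 leaves the carbon skeleton. C8-C3 rises to a double bond and C5-C2 rises to a double bond, while C3-C5 drops to a single bond. The changed group sits on C5 on both sides of each reaction, and C5 is itself an atom whose bonds change, through C3-C5 and C5-C2. On the left-hand side C5 is a carbon of the ring double bond; on the right-hand side it is an inner carbon of the diene. C5 has no bond to S6, and it is bonded to C2, one end of a breaking bond. In the bromo member the bromine is bonded directly to C5. In the acetoxymethyl member a methylene carbon is bonded to C5, with the oxygen and the acetyl group further off.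

Reactants and products keep the structures optimised at B3LYP-D3(BJ)/def2-SVP, at whichever level their energy is computed; the reaction energies compared are electronic ones, for the gas phase; lower means further towards the negative; at 1.0 kcal/mol or less apart, two reaction energies are too close to call; either member's reaction energy is a difference between the separate, relaxed molecules of the two sides: right-hand side less left-hand side.

At M06-2X/def2-TZVP the bromo member shows a reaction energy of 14.5 kcal/mol, the acetoxymethyl member one of 16.9 kcal/mol; the difference comes to 2.4 kcal/mol, and the lower value belongs to the bromo member.

Taken at ωB97M-V/def2-TZVP, the reaction energy is 15.2 kcal/mol in the bromo member's case and 17.7 kcal/mol in the acetoxymethyl member's: a difference of 2.5 kcal/mol, and the bromo member lies lower.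

The acetoxymethyl member's reaction energy less the bromo member's equals the energy of an exchange on paper, in which the acetoxymethyl member's reaction runs forwards and the bromo member's backwards.

From M06-2X/def2-TZVP to ωB97M-V/def2-TZVP, +0.7 kcal/mol is the shift of the bromo member's reaction energy and +0.8 kcal/mol that of the acetoxymethyl member's; the difference was +2.4 kcal/mol and becomes +2.5 kcal/mol: a change of 0.1 kcal/mol.

From 294 reactions of this class 438 pairs were formed and counted: the median sizes are 0.9 kcal/mol for the shift of a reaction energy and 0.2 kcal/mol for the change of a difference; in eight pairs out of ten the change stays at 0.5 kcal/mol or less; ranking is possible at M06-2X/def2-TZVP for 333 pairs: at ωB97M-V/def2-TZVP the ranking comes out the same in 314, opposite in none, too close to call in 19; this pair is one of the pairs counted for the class.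

If a pair is a new one of this class, the difference at M06-2X/def2-TZVP is kept as the estimate at ωB97M-V/def2-TZVP, with 0.5 kcal/mol either way covering eight cases out of ten; of the 333 ranked pairs the ranking survives in 314; single reaction energies are shifted at least twice as much, 0.9 kcal/mol against 0.2 kcal/mol in the median; what is measured is the change of level, not the error of either level.

For this pair the rule is off by 0.1 kcal/mol, a miss within the 0.5 kcal/mol that covers eight pairs in ten; the bromo member stays the lower member, at M06-2X/def2-TZVP and at ωB97M-V/def2-TZVP.

How often such an estimate holds was counted on some computed cases of the class; for further cases it may hold less often.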